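I start with what is drawn. The diene is `Cl[C:7]1=[CH:3][CH:8]=[CH:5]C1`, a five-membered ring with chlorine on C7. C7 is one end of the diene and C5 is the other. The alkene is `[CH2:1]=[CH:9]C#N` in the cyano member and `[CH2:1]=[CH:9]C=O` in the formyl member. In each alkene, C9 carries the group and C1 is a methylene end. Two bonds form, C7-C9 and C5-C1. C3-C8 rises to a double bond. C9-C1, C7-C3 and C8-C5 each drop to a single bond. In both members the reacting atoms form a ring of six atoms, on an exo path.

One thing differs: the group on C9, cyano or formyl. That group stands directly on an atom that gains a bond. Now I take up the forecast made from these structures. The forecaster reasoned that the formyl group would be the stronger activator. It reasoned that the carbon-oxygen double bond would pull electron density into a low-lying empty orbital. The forecaster judged the cyano group to be the weaker pull on the alkene. The forecaster thought the exo path and the s-cis form would trim the gap, but that they should not reverse it. The forecaster expected the formyl member to have the lower barrier, and it guessed how wide the gap would be.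

Unless something else is named, an energy here is an electronic energy at ωB97M-V/def2-TZVP on geometries from B3LYP-D3(BJ)/def2-SVP in the gas phase, and a barrier is counted from the separated molecules. On the order of the two barriers, the blind forecast that the formyl member would have the lower barrier holds: the barrier in electronic energy above the separated molecules at ωB97M-V/def2-TZVP//B3LYP-D3(BJ)/def2-SVP in the gas phase for the formyl member, 13.8 kcal/mol, is lower than that for the cyano member, 15.1 kcal/mol. The blind forecast of 2.0 kcal/mol for the gap by which the formyl member would lie below the other, both barriers taken in electronic energy above the separated molecules at ωB97M-V/def2-TZVP//B3LYP-D3(BJ)/def2-SVP in the gas phase, came out 0.7 kcal/mol too large, which counts as a hit. In the calculation, the barrier in electronic energy above the separated molecules at ωB97M-V/def2-TZVP//B3LYP-D3(BJ)/def2-SVP in the gas phase of the cyano member lies 1.3 kcal/mol above that of the formyl member.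

Now I go to the transition states. By bond order is meant the Wiberg bond order in the IAO basis, at B3LYP-D3(BJ)/def2-SVP. The group stands on C9. The next bond to ask about is C7-C9. C7-C9 at the transition state of the cyano member, 2.45 Å, is shorter than that bond at the transition state of the formyl member, 2.53 Å. I move on to C5-C1, the forming bond at the methylene end. The two members are about the same in the C5-C1 distance and the mean share of their change in bond order that the two forming bonds have made, all at the transition state.

I take each member on its own. C7-C9 at the transition state of the cyano member, 2.45 Å, is longer than C5-C1, 2.06 Å. At the transition state of the cyano member, C5-C1 is further along than C7-C9. I turn to the formyl member. C7-C9 at the transition state of the formyl member, 2.53 Å, is longer than C5-C1, 2.04 Å. C5-C1 is further along than C7-C9 at the transition state of the formyl member. Where on the path do these points sit? The transition state is early in both members.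

Next I ask how evenly the two forming bonds change. The synchronicity at the transition state of the formyl member, 0.65, is smaller than that at the transition state of the cyano member, 0.73. Where does the step end? The reaction energy in electronic energy between the separate, relaxed molecules of the two sides at ωB97M-V/def2-TZVP//B3LYP-D3(BJ)/def2-SVP in the gas phase for the cyano member, -31.3 kcal/mol, is lower than that for the formyl member, -30.0 kcal/mol.

I come back to the two barriers once more, on the method of the geometries. The barrier in electronic energy above the separated molecules at B3LYP-D3(BJ)/def2-SVP in the gas phase for the formyl member, 6.4 kcal/mol, is lower than that for the cyano member, 9.0 kcal/mol.

Does the C7-C9 distance at the transition state go along with the barrier in this pair?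

In this pair the lower barrier in electronic energy above the separated molecules at ωB97M-V/def2-TZVP//B3LYP-D3(BJ)/def2-SVP in the gas phase goes with the longer C7-C9 distance at the transition state.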